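In both reactions acrolein, `[CH2:9]=[CH:4]C=O`, carries its aldehyde group on C4, and its methylene end is C9. Its partner is one of two dienes: `[CH2:3]=[CH:1][C:8](=[CH2:5])C`, with a methyl group on the internal carbon C8, or `[CH2:3]=[CH:1][C:8](=[CH2:5])S(C)(=O)=O`, with a methylsulfonyl group on that same carbon. C8 is bonded to C1 and C5, and the diene ends are C3 and C5. C3-C9 and C5-C4 form and close a ring of six atoms. In the same step C1-C8 rises to a double bond, C3-C1 drops to a single bond, C8-C5 drops to a single bond, and C9-C4 drops to a single bond. C8 gains no new neighbour, so the varied group stands next to C5, an atom that gains a bond.

The forecaster reasoned that the aldehyde would make acrolein electron-poor. An electron-rich diene should then have a lowered barrier, and an electron-poor diene should have a raised one. The forecaster thought the methyl group would act as a mild donor and would raise the occupied frontier orbital of the diene. The forecaster thought the methylsulfonyl group would pull density out of the diene and would lower that orbital. Two electron-poor partners would then meet unfavorably. The forecaster concluded that the methyl member would have the lower barrier, and it guessed the size of the gap.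

The level is ωB97M-V/def2-TZVP//B3LYP-D3(BJ)/def2-SVP in the gas phase and the energies are given in electronic energy, unless something else is named; a barrier is counted from the separated molecules. The members are compared by their exo transition states, and the endo ones are left out. On the direction of the effect, the blind forecast that the methyl member would have the lower barrier does not hold: the barrier in electronic energy above the separated molecules at ωB97M-V/def2-TZVP//B3LYP-D3(BJ)/def2-SVP in the gas phase for the methylsulfonyl member, 14.3 kcal/mol, is lower than that for the methyl member, 18.7 kcal/mol. The blind forecast of 3.0 kcal/mol for the gap by which the methyl member would lie below the other, both barriers taken in electronic energy above the separated molecules at ωB97M-V/def2-TZVP//B3LYP-D3(BJ)/def2-SVP in the gas phase, came out 7.4 kcal/mol too large. In the calculation, the barrier in electronic energy above the separated molecules at ωB97M-V/def2-TZVP//B3LYP-D3(BJ)/def2-SVP in the gas phase of the methyl member lies 4.4 kcal/mol above that of the methylsulfonyl member.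

The transition states come next, and by bond order is meant the Wiberg bond order in the IAO basis, by charge the IAO charge, at B3LYP-D3(BJ)/def2-SVP. The transition state is early in both members. C5 stands beside the group on C8. The bond to ask about next is C5-C4. At the two transition states, C5-C4 at the transition state of the methyl member, 2.53 Å, is longer than that bond at the transition state of the methylsulfonyl member, 2.44 Å. C3 lies at the other end of the diene, and C3-C9 is the other new bond: C3-C9 at the transition state of the methylsulfonyl member, 2.16 Å, is longer than that bond at the transition state of the methyl member, 2.06 Å. Within each member the two forming bonds differ: C5-C4 at the transition state of the methyl member, 2.53 Å, is longer than C3-C9, 2.06 Å, and C5-C4 at the transition state of the methylsulfonyl member, 2.44 Å, is longer than C3-C9, 2.16 Å. C3-C9 is further along than C5-C4 at the transition state of the methyl member. The four carbons of the new bonds carry charges as well: the two members are about the same in the charge on C3, the charge on C5, the charge on C9 and the charge on C4, all at the transition state.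

At the end of the step, the reaction energy in electronic energy between the separate, relaxed molecules of the two sides at ωB97M-V/def2-TZVP//B3LYP-D3(BJ)/def2-SVP in the gas phase for the methylsulfonyl member, -50.5 kcal/mol, is lower than that for the methyl member, -45.6 kcal/mol. For comparison, the barrier in electronic energy above the separated molecules at B3LYP-D3(BJ)/def2-SVP in the gas phase for the methylsulfonyl member, 7.7 kcal/mol, is lower than that for the methyl member, 11.3 kcal/mol.

Does the C3-C9 distance at the transition state go along with the barrier here?

In this pair the lower barrier in electronic energy above the separated molecules at ωB97M-V/def2-TZVP//B3LYP-D3(BJ)/def2-SVP in the gas phase goes with the longer C3-C9 distance at the transition state.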